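Two nitrile oxides meet the same alkyne. As drawn, the reactions are `Fc1ccc([C:2]#[N+:9][O-:7])cc1.C[C:4]#[C:3]C>>C[c:4]1[c:2](-c2ccc(F)cc2)[n:9][o:7][c:3]1C` for the 4-fluorophenyl member and `C=C[C:2]#[N+:9][O-:7].C[C:4]#[C:3]C>>C=C[c:2]1[n:9][o:7][c:3](C)[c:4]1C` for the vinyl member. Each alkyne carbon, C3 and C4, bears a methyl group. The group that varies stands on C2, and C2 is itself a reacting atom: C2-C4 forms there, while O7-C3 forms at the oxygen end of the nitrile oxide. N9 stands between C2 and O7. In one member, C2 carries a benzene ring with fluorine para to the point of attachment. In the other, it carries a two-carbon chain with a methylene end.

What might this change do to the barrier? The forecaster reasoned that the alkyne would feed electrons into an empty orbital of the dipole. It thought the vinyl group would overlap directly with the dipole and lower that orbital effectively. The aryl ring was thought to be less responsive. The forecaster judged that the para fluorine would leave the ring close to a plain phenyl group. It also expected the compact vinyl group to need less twisting beside the methyl group on C4. The forecaster concluded that the vinyl member would have the lower barrier, and it guessed a size for the gap.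

What follows is electronic energy at ωB97M-V/def2-TZVP on geometries from B3LYP-D3(BJ)/def2-SVP in the gas phase, with each barrier counted from the separated molecules, wherever nothing else is named. The blind forecast that the vinyl member would have the lower barrier does not hold: the barrier in electronic energy above the separated molecules at ωB97M-V/def2-TZVP//B3LYP-D3(BJ)/def2-SVP in the gas phase for the vinyl member, 18.3 kcal/mol, is higher than that for the 4-fluorophenyl member, 16.8 kcal/mol. On the size of the gap, the blind forecast of 1.2 kcal/mol for the gap by which the vinyl member would lie below the other, both barriers taken in electronic energy above the separated molecules at ωB97M-V/def2-TZVP//B3LYP-D3(BJ)/def2-SVP in the gas phase, came out 2.7 kcal/mol too large. In the calculation, the barrier in electronic energy above the separated molecules at ωB97M-V/def2-TZVP//B3LYP-D3(BJ)/def2-SVP in the gas phase of the vinyl member lies 1.5 kcal/mol above that of the 4-fluorophenyl member.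

What do the two transition states look like? In each member, the reacting atoms form a ring of five atoms. The bond at the changed group is C2-C4, and the other new bond is O7-C3. How far have these two bonds come, what charges sit on C2, O7, C4 and C3, and how evenly do the bonds change? The bond orders are of Wiberg's kind, in the IAO basis and the charges are IAO charges, at B3LYP-D3(BJ)/def2-SVP. Across these measures, the two members are about the same in the mean share of their change in bond order that the two forming bonds have made, the charge on C2, the charge on O7, the charge on C4, the charge on C3 and the synchronicity, all at the transition state. On the position of the saddle point along the path, the transition state is early in both members.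

Where does the step end? Each product has the closed ring, with C2 still bearing its group and C3 and C4 their methyl groups. For the two ends of the path, the reaction energy in electronic energy between the separate, relaxed molecules of the two sides at ωB97M-V/def2-TZVP//B3LYP-D3(BJ)/def2-SVP in the gas phase for the 4-fluorophenyl member, -82.7 kcal/mol, and that for the vinyl member, -82.7 kcal/mol, are about the same.

What do the barriers look like on the geometry's own footing? For this second pair, the barrier in electronic energy above the separated molecules at B3LYP-D3(BJ)/def2-SVP in the gas phase for the 4-fluorophenyl member, 13.2 kcal/mol, and that for the vinyl member, 13.8 kcal/mol, are about the same.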